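Let us write up what has to be made and what has to give, on the reaction as drawn: `C/[N:8]=[N+:6](\C)[N-:2]C(=O)C(F)(F)F.c1coc([C:5]#[CH:3])n1>>C[N:8]1[N:6](C)[N:2](C(=O)C(F)(F)F)[CH:3]=[C:5]1c1ncco1`. Two new bonds have to be made, N8-C5 and N2-C3. Nothing is drawn as breaking altogether. N8-N6 drops to a single bond. C5-C3 is drawn as a triple bond on the left and as a double bond on the right.

Let us read the left side slowly. The molecule `C/[N:8]=[N+:6](\C)[N-:2]C(=O)C(F)(F)F` is a chain of three nitrogens. N8 carries a methyl group and is double-bonded to N6. N6 carries the second methyl group and the formal positive charge. N2 carries the formal negative charge and the trifluoroacetyl group. The alkyne `[CH:3]#[C:5]c1ncco1` is terminal: C3 carries the hydrogen, and C5 is joined to the oxazole ring, at the ring carbon that stands between oxygen and nitrogen. The ends of the nitrogen chain are N8 and N2, and the ends of the alkyne are C5 and C3, so the labels pair N8 with C5 and N2 with C3. On the right, `C[N:8]1[C:5](c2ncco2)=[CH:3][N:2](C(=O)C(F)(F)F)[N:6]1C` has a new ring of five atoms: N8, N6, N2, C3 and C5. C5 keeps the oxazole ring, N2 keeps the trifluoroacetyl group, and the two methyl groups stay on N8 and N6. The drawing on the right shows no formal charges.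

As drawn, from left to right, this step is a 1,3-dipolar cycloaddition of an azimine to an alkyne.

Three things are open for us. How high is the barrier? Where along the path does the transition state lie? And do N8-C5 and N2-C3 change together or one after the other?

Before any height goes on the board, we note that energies are given in electronic energy at B3LYP-D3(BJ)/def2-SVP in the gas phase, unless something else is named, and a barrier is counted from the complex of the two partners. Likewise, bond orders are Wiberg bond orders in the IAO basis and charges are IAO charges.

Now we walk along the path from the side of the complex, keeping our eyes on two distances, N8-C5 and N2-C3, and on the bond order across each. In the calculation, at 25% of the stretch of the path in which the bonds change the electronic energy at B3LYP-D3(BJ)/def2-SVP in the gas phase is 14.8 kcal/mol above the complex of the two partners, with N8-C5 at 2.47 Å (bond order 0.14), N2-C3 at 2.21 Å (0.20).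

Next we look for the top of the path. The transition state comes at 40% of the stretch of the path in which the bonds change. Judged by how far the bond changes have come, the transition state is early. How high does that top stand? The saddle point carries a 16.9 kcal/mol barrier in electronic energy above the complex of the two partners at B3LYP-D3(BJ)/def2-SVP in the gas phase, beside a 19.5 kcal/mol barrier in electronic energy above the complex of the two partners at ωB97M-V/def2-TZVP//B3LYP-D3(BJ)/def2-SVP in the gas phase.

What is the shape of the whole profile? The path runs in one stage.

Now the question of the two new bonds. Do they move as a pair? N2-C3 is half changed at 48% of the stretch of the path in which the bonds change, and N8-C5 is half changed at 61% of that stretch.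

We step across the top and look at N8-C5 and N2-C3 again. At 49% of the stretch of the path in which the bonds change the electronic energy at B3LYP-D3(BJ)/def2-SVP in the gas phase is 15.4 kcal/mol above the complex of the two partners, with N8-C5 at 2.21 Å (bond order 0.38), N2-C3 at 1.87 Å (0.54). At 49% of that stretch the path is not yet at its end: the energy there lies 71.1 kcal/mol above the minimum at the product end of the path. The calculation gives a -55.7 kcal/mol reaction energy in electronic energy between the minima at the two ends of the path at B3LYP-D3(BJ)/def2-SVP in the gas phase.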